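Start with the drawing. In `[CH2:7]=[CH:9][CH2:6][O:2][c:11]1cc[c:4](-c2ncco2)[cH:1][cH:3]1`, ring carbon C11 carries the ether oxygen O2, and O2 carries the allyl chain C6, C9, C7, with C7 as the methylene end. C3 is the ring CH next to C11, and C1 is the ring CH between C3 and C4. C4 stands across the ring from C11 and carries the oxazole.

The step as drawn: `c1coc(-[c:4]2cc[c:11]([O:2][CH2:6][CH:9]=[CH2:7])[cH:3][cH:1]2)n1>>C1=C[C:4](c2ncco2)=[CH:1][C@@H:3]([CH2:7][CH:9]=[CH2:6])[C:11]1=[O:2]`.

The step drawn here, read from left to right, is a Claisen-type [3,3]-sigmatropic rearrangement of an allyl vinyl or allyl aryl ether, sulfide or amine.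

C3-C7 forms and O2-C6 breaks. C11-O2 rises to a double bond, C6-C9 rises to a double bond and C1-C4 rises to a double bond. C9-C7, C3-C11 and C3-C1 each drop to a single bond. The allyl chain now sits on C3, and C11 is a ketone carbon. O2, C11, C3, C7, C9 and C6 make up the six-membered ring of the transition state, which is a boat.

The forecaster judged that the oxazole on C4 would neither help nor hurt much. It expected the boat path to carry a penalty over a chair path. The forecaster reasoned that the step would give up the benzene ring. It expected the new carbon-oxygen double bond and the new carbon-carbon single bond to outweigh that loss and leave the product below the reactant.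

Now the energies. The setting, unless another is named: electronic energy, ωB97M-V/def2-TZVP//B3LYP-D3(BJ)/def2-SVP, the gas phase, with a barrier measured from the reactant at its lowest located minimum.

The saddle point stands at a barrier of 45.4 kcal/mol above the reactant at its lowest located minimum, in electronic energy at ωB97M-V/def2-TZVP//B3LYP-D3(BJ)/def2-SVP in the gas phase. The blind forecast of 35.0 kcal/mol for the barrier in electronic energy above the reactant at its lowest located minimum at ωB97M-V/def2-TZVP//B3LYP-D3(BJ)/def2-SVP in the gas phase came out 10.4 kcal/mol too low.

So what does that climb look like in other kinds of energy? Zero-point energy is the vibrational energy that a molecule keeps even in its lowest vibrational state. With that term included, the figure is a barrier of 43.5 kcal/mol above the reactant at its lowest located minimum, in electronic energy with zero-point energy at ωB97M-V/def2-TZVP//B3LYP-D3(BJ)/def2-SVP in the gas phase. Enthalpy comes next, with a barrier of 43.4 kcal/mol above the reactant at its lowest located minimum, in enthalpy at ωB97M-V/def2-TZVP//B3LYP-D3(BJ)/def2-SVP in the gas phase. The harmonic treatment brings a barrier of 44.2 kcal/mol above the reactant at its lowest located minimum, in free energy (harmonic, 1 atm) at ωB97M-V/def2-TZVP//B3LYP-D3(BJ)/def2-SVP in the gas phase. Treating the low modes separately brings a barrier of 43.9 kcal/mol above the reactant at its lowest located minimum, in free energy (low modes after Grimme, 1 atm) at ωB97M-V/def2-TZVP//B3LYP-D3(BJ)/def2-SVP in the gas phase. Changing the standard state, the harmonic route has a barrier of 44.2 kcal/mol above the reactant at its lowest located minimum, in free energy (harmonic, 1 M) at ωB97M-V/def2-TZVP//B3LYP-D3(BJ)/def2-SVP in the gas phase. The low-mode route has a barrier of 43.9 kcal/mol above the reactant at its lowest located minimum, in free energy (low modes after Grimme, 1 M) at ωB97M-V/def2-TZVP//B3LYP-D3(BJ)/def2-SVP in the gas phase.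

Next question: the level of theory. Keeping the structures of the saddle point and of the minima on both sides as B3LYP-D3(BJ)/def2-SVP gave them, the barrier in electronic energy above the reactant at its lowest located minimum in the gas phase is 38.2 kcal/mol at B3LYP-D3(BJ)/def2-SVP, 45.3 kcal/mol at M06-2X/6-311+G(d,p), 47.6 kcal/mol at M06-2X/6-31G(d), 47.0 kcal/mol at ωB97X-D/def2-SVP and 45.4 kcal/mol at ωB97M-V/def2-TZVP.

Pair by pair, with B3LYP-D3(BJ)/def2-SVP as the reference, M06-2X/6-311+G(d,p)//B3LYP-D3(BJ)/def2-SVP gives a barrier, counted from the reactant at its lowest located minimum, that is 7.1 kcal/mol higher, in electronic energy in the gas phase. Then, with B3LYP-D3(BJ)/def2-SVP as the reference, M06-2X/6-31G(d)//B3LYP-D3(BJ)/def2-SVP gives a barrier, counted from the reactant at its lowest located minimum, that is 9.4 kcal/mol higher, in electronic energy in the gas phase. And with B3LYP-D3(BJ)/def2-SVP as the reference, ωB97X-D/def2-SVP//B3LYP-D3(BJ)/def2-SVP gives a barrier, counted from the reactant at its lowest located minimum, that is 8.8 kcal/mol higher, in electronic energy in the gas phase.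

Where does the step lead? The path ends with an 11.8 kcal/mol reaction energy between the minima at the two ends of the path, in electronic energy at ωB97M-V/def2-TZVP//B3LYP-D3(BJ)/def2-SVP in the gas phase. The geometry's own level has a 13.4 kcal/mol reaction energy between the minima at the two ends of the path, in electronic energy at B3LYP-D3(BJ)/def2-SVP in the gas phase. The calculation also has a 9.6 kcal/mol reaction energy between the reactant and the product, each at its lowest located minimum, in electronic energy at ωB97M-V/def2-TZVP//B3LYP-D3(BJ)/def2-SVP in the gas phase. The blind forecast of -5.0 kcal/mol for the reaction energy in electronic energy between the reactant and the product, each at its lowest located minimum at ωB97M-V/def2-TZVP//B3LYP-D3(BJ)/def2-SVP in the gas phase came out 14.6 kcal/mol too low.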